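`[NH:6]=[CH2:5].C[N:4](C=O)[CH:1]=O`

C5-N4 forms, N6-C1 forms and N4-C1 breaks in this step: `[NH:6]=[CH2:5].C[N:4](C=O)[CH:1]=O>>C[N:4](C=O)[CH2:5][NH:6][CH:1]=O`. By its class are meant the steps of two public data sets, computed anew, that share its pattern of bonds formed, broken and changed in order between the same elements.

Let us take the drawing apart, and you can follow along atom by atom. What are the two molecules? One of them, `[NH:6]=[CH2:5]`, is methanimine: C5 is a methylene carbon with two hydrogens, joined by a double bond to N6, and N6 carries one hydrogen. The other, `C[N:4](C=O)[CH:1]=O`, has N4 at its centre. N4 carries a methyl group and two formyl groups, and C1 is the carbon of one of those formyl groups, with one hydrogen and a carbonyl oxygen on it. Neither molecule contains a ring, and no formal charge appears in any of the three structures.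

Which atoms have to meet? C5 has to reach N4, and N6 has to reach C1. C5-N4 forms. N6-C1 forms. N4-C1 breaks. C5-N6 drops to a single bond. That makes two bonds formed and one broken, with one further bond changing its order.

Which atoms make up the ring of the reacting atoms? At the saddle point they form a ring of four atoms: N4, C5, N6 and C1.

And what is new in the product, `C[N:4](C=O)[CH2:5][NH:6][CH:1]=O`? It is an open chain in which the methylene carbon C5 links N4 to N6, and the formyl group of C1 now stands on N6, beside the hydrogen that N6 already carried.

Gas phase, electronic energies, barriers from the separated molecules; the geometries come from B3LYP-D3(BJ)/def2-SVP. 49.9 kcal/mol at B3LYP/def2-SVP, 44.8 kcal/mol at B3LYP-D3(BJ)/def2-SVP: this step's barrier moves by -5.1 kcal/mol between the two. Eight of ten of the 106 steps of its class computed alike show a move between -8.1 kcal/mol and -5.1 kcal/mol, with a median of -6.7 kcal/mol: this step lies at the upper edge of that span. The barrier at B3LYP/def2-SVP with the class's median added came within 1.6 kcal/mol of the barrier at B3LYP-D3(BJ)/def2-SVP in eight of ten or more of these steps: allow for as much on a next step of the class. This step's own sum, 43.2 kcal/mol, misses its barrier at B3LYP-D3(BJ)/def2-SVP by 1.6 kcal/mol: within the allowance; with nothing added the two barriers lie 5.1 kcal/mol apart; this step is itself among the 106 steps counted.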